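`C[C:6]#[N+:8][O-:4].C/[CH:9]=[N:5]/c1ccc(Cl)cc1>>C[C:6]1=[N:8][O:4][C@H:9](C)[N:5]1c1ccc(Cl)cc1`

`C=C[C:6]#[N+:8][O-:4].C/[CH:9]=[N:5]/c1ccc(Cl)cc1>>C=C[C:6]1=[N:8][O:4][C@H:9](C)[N:5]1c1ccc(Cl)cc1`

Each of the two reactions drawn here, read from left to right, is a 1,3-dipolar cycloaddition of a nitrile oxide to an imine.

Both members use the same imine, and in both the nitrile oxide reacts through the same three atoms. In the imine, C9 carries a methyl group and a hydrogen and is doubly bonded to N5, and N5 carries a benzene ring with chlorine in the para position. In the nitrile oxide, C6 is triply bonded to N8, which bears a formal positive charge, and N8 is bonded to O4, which bears a formal negative charge. Two bonds form in each reaction: C6-N5 joins the carbon end of the nitrile oxide to the imine nitrogen, and O4-C9 joins its oxygen end to the imine carbon. N5-C9 drops to a single bond, and no bond breaks as drawn. The one group that differs stands on C6, itself a reacting atom that gains a bond: a methyl group in the methyl member, a vinyl group in the vinyl member. The carbon-carbon double bond of the vinyl group is drawn unchanged in its product. Each product is a five-membered ring running C6, N8, O4, C9, N5, with a double bond between C6 and N8 and no formal charges. C9 is a stereocentre there, drawn as one configuration, and the chlorophenyl ring stays on N5.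

The barriers are told in electronic energy, in the gas phase; the zero of both barriers is the separated molecules; the geometries come from B3LYP-D3(BJ)/def2-SVP for both levels; at 1.0 kcal/mol or less a gap counts as too close to call.

At B3LYP-D3(BJ)/def2-SVP one finds a barrier of 5.6 kcal/mol for the methyl member and of 3.9 kcal/mol for the vinyl member, a gap of 1.7 kcal/mol with the vinyl member as the lower.

At B3LYP-D3(BJ)/def2-TZVP, the methyl member has a barrier of 8.7 kcal/mol and the vinyl member one of 7.5 kcal/mol; the vinyl member's is the lower by 1.2 kcal/mol.

Going from B3LYP-D3(BJ)/def2-SVP to B3LYP-D3(BJ)/def2-TZVP, the barrier of the methyl member moves by +3.1 kcal/mol, that of the vinyl member by +3.6 kcal/mol; with its sign, as the vinyl member's barrier less the methyl member's, the gap reads -1.7 kcal/mol and then -1.2 kcal/mol: a move of 0.5 kcal/mol.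

Taking the counted pairs of the class together, 70 pairs of 61 reactions, a gap moves by 0.6 kcal/mol in the median where a barrier moves by 3.1 kcal/mol (sizes alone), and by 1.1 kcal/mol or less in eight pairs of ten; among the 59 pairs with a called gap at B3LYP-D3(BJ)/def2-SVP the order is the same at B3LYP-D3(BJ)/def2-TZVP for 51, the other way round for none and too close to call for 8; the count holds this pair too.

When a further pair of the class is taken up, take the gap at B3LYP-D3(BJ)/def2-SVP as the estimate of the gap at B3LYP-D3(BJ)/def2-TZVP, usually to within 1.1 kcal/mol; a barrier by itself moves by 3.1 kcal/mol in the median, at least twice as far as a gap (0.6 kcal/mol); none of these numbers says how accurate either level is.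

With 0.5 kcal/mol, the move of this pair's gap lies within the 1.1 kcal/mol that eight of ten keep; the vinyl member has the lower barrier at B3LYP-D3(BJ)/def2-SVP and at B3LYP-D3(BJ)/def2-TZVP alike: the order holds.

How often such an estimate holds was counted on some computed cases of the class; for further cases it may hold less often.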